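Let us put on the board what the forecaster could see, and what not. It had the structures, the bonds that change, the method and the question. It had no energy, no length and no bond order from the calculation.

The reactant is `[H]/N=[C:9](/C)[N:5](C)[N:8](C)[NH2:4]`. A chain of three nitrogens, N5, N8 and N4, hangs on the amidine carbon C9. N5 and N8 each carry a methyl group, and N4 is the terminal amino nitrogen. The products are `C/[N:5]=[N:8]/C` and `[H]/N=[C:9](/C)[NH2:4]`. We read the changes off the drawing: C9-N4 forms, N5-C9 breaks, N8-N4 breaks, and N5-N8 rises to a double bond. The four reacting atoms close a ring of four atoms at the transition state.

Now the reasoning from the structures alone. The forecaster thought that a shift through four centres would usually be costly. It reasoned that two features should bring the price down. The forecaster argued that a single bond between nitrogens in such a chain of lone pairs would be weak, so that stretching it should cost little. The forecaster judged that both products would be strongly stabilised, so that the driving force should be large. From this it expected a barrier clearly below that of a simple homolysis. The forecaster pictured both breaking bonds as stretched to intermediate lengths, and it expected a transition state midway between reactant and products.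

We turn to the calculation, and we start with geometry. The bond from the amidine carbon to the chain starts with an N5-C9 distance of 1.40 Å at the reactant end of the path, and the optimised saddle point has an N5-C9 distance of 2.08 Å at the transition state. On this length, the forecast of 1.95 Å for N5-C9 is 0.13 Å shorter than the calculated value and counts as a hit.

The next bond to ask about is the one between the nitrogens at the chain's end. The calculation finds an N8-N4 distance of 1.40 Å at the reactant end of the path and then an N8-N4 distance of 1.59 Å at the transition state. The forecast of 1.85 Å for N8-N4 is 0.26 Å longer than the calculated value.

The new bond shows a C9-N4 distance of 1.60 Å, and the amidine product ends with a C9-N4 distance of 1.38 Å at the product end of the path.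

How far has each bond come? A word on conventions: the bond orders are of Wiberg's kind, in the IAO basis and the charges are IAO charges. In these terms, N5-C9 stands at 70% of its change in bond order at the transition state, and C9-N4 stands at 65% of its change in bond order. For the third bond, N8-N4 stands at 23% of its change in bond order. Along the way, along the path N5-C9 changes before N8-N4, and the path runs in one stage. The charges on two atoms of the ring go with this: the computed values are -0.11 e on N5 at the reactant end of the path and -0.42 e on N5 at the transition state, and for the amino nitrogen -0.45 e on N4 at the reactant end of the path and -0.24 e on N4 at the transition state.

Over the whole ring, on average the three forming and breaking bonds stand at 53% of their change in bond order. As to where the saddle point sits, the blind forecast that the transition state would be central holds: this is a central transition state.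

How high is the climb? Before we write an energy on the board: energies are given in electronic energy at B3LYP-D3(BJ)/def2-SVP in the gas phase, unless something else is named, and a barrier is counted from the minimum at the reactant end of the path. The two ends of the path are linked by a reaction energy in electronic energy between the minima at the two ends of the path at B3LYP-D3(BJ)/def2-SVP in the gas phase that comes to -15.9 kcal/mol. For the climb itself we get a barrier of 68.4 kcal/mol in electronic energy above the minimum at the reactant end of the path at B3LYP-D3(BJ)/def2-SVP in the gas phase. Against that number, the blind forecast of 32.0 kcal/mol for the barrier in electronic energy above the minimum at the reactant end of the path at B3LYP-D3(BJ)/def2-SVP in the gas phase lies 36.4 kcal/mol under the calculated value.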